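The forecaster had before it the drawn reaction, `n1c(N2CCCC2)c(cc2c(O)c(C=O)c[n:4]c21)F.C[CH2:1][Br:3]>>c1(c(cc2c(n1)[n+:4]([CH2:1]C)cc(C=O)c2O)F)N1CCCC1.[Br-:3]`, along with the two bonds that change, the level, the medium and the question asked. What it lacked was any number of the calculation.

The change drawn is a substitution of halide by the ring nitrogen of a pyridine-type ring. The substrate is a fused pair of six-membered rings: N4 sits in the ring that bears the formyl and hydroxyl groups, and the other ring bears a fluorine and a pyrrolidine ring. The bromoethane carries its bromine on the methylene carbon C1. N4-C1 forms and C1-Br3 breaks, so two neutral molecules give a ring cation with an ethyl group on N4, and bromide.

From these structures the forecaster reasoned that N4 should attack C1 from the back while bromide leaves. It reasoned that the methyl group next to C1 should hinder that attack and raise the barrier. Bromide was thought to help as a good leaving group. The forecaster judged that N4 should be moderately nucleophilic because the pyrrolidinyl group should push electron density through the fused system against the pull of the formyl group. It reasoned that the large ring system should help to spread the developing positive charge. The forecaster argued that turning two neutral molecules into a separated charge pair should cost energy and that the large substrate should moderate that cost. The forecaster pictured a late transition state with C1-Br3 strongly stretched and N4-C1 well developed.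

Both energies and geometries rest on OrbMol v2 (a neural network potential). Gas-phase electronic energy is meant, measured from the isolated molecules, save where noted. For this step the calculation arrives at a barrier that comes to 24.1 kcal/mol. The blind guess of 25.0 kcal/mol for the barrier lies 0.9 kcal/mol over the calculated value. The barrier is that of one initial conformer.

The geometry of the saddle point comes next, with N4-C1-Br3 at 163° at the saddle point. Bond orders (Wiberg) and charges were taken from GFN2-xTB. The two changing bonds show N4-C1 with a bond order of 0.39 in the transition structure and C1-Br3 with a bond order of 0.46.

The bromoethane has a C1-Br3 length of 1.96 Å at the start of the path. Next comes C1-Br3 at 2.57 Å at the transition state. The forecast of 2.50 Å for C1-Br3 is 0.07 Å shorter than the calculated value.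

The new bond is given by N4-C1 at 1.48 Å at the product end. Set beside it is N4-C1 at 1.96 Å in the transition state. The forecast of 2.00 Å for N4-C1 is 0.04 Å longer than the calculated value. The potential stands in for ωB97M-V with def2-TZVPD.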